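`C[Si](C)(C)Cc1ccc(-[c:6]2[n:9][s:1][c:2](=O)[o:8]2)o1`

A: Start with what sits on the reacting atoms. C6 carries a furan ring, bonded through a carbon next to the furan oxygen, and the carbon on the other side of that oxygen carries a trimethylsilylmethyl group.

B: And C2?

A: C2 carries a carbonyl oxygen outside the ring, and it stands between S1 and O8. N9 and S1 carry no substituent.

B: So the ring runs C6, N9, S1, C2, O8 and back to C6?

A: Yes, a ring of five atoms, and the furan is its one carbon substituent.

B: Write the whole step down.

A: As drawn, the step is `C[Si](C)(C)Cc1ccc(-[c:6]2[n:9][s:1][c:2](=O)[o:8]2)o1>>C[Si](C)(C)Cc1ccc([C:6]#[N+:9][S-:1])o1.O=[C:2]=[O:8]`.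

B: What leaves?

A: Carbon dioxide, built from C2, O8 and the carbonyl oxygen. The ring has to lose two bonds for that: C6-O8 breaks and S1-C2 breaks.

B: What remains on the furan?

A: A chain of C6, N9 and S1. C6-N9 rises to a triple bond, with a formal positive charge on N9 and a formal negative charge on S1.

B: And the bond between nitrogen and sulfur?

A: It stands on both sides of the arrow.

B: What becomes of O8?

A: It stays on C2, and C2-O8 rises to a double bond. Both carbon-oxygen bonds of the departing fragment are then double bonds.

B: Does anything change at the furan or at the silicon?

A: Nothing as drawn: the furan ring, its methylene link and the silicon with its three methyl groups stand unchanged on both sides of the arrow.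

B: One molecule in, two out, and the furan is the one ring left. How high is the saddle point between these structures?

A: No structure was relaxed in a solvent: each number there rests on single points at the gas-phase geometries and is set against the gas phase; energies are electronic, at B3LYP-D3(BJ)/def2-SVP, the barrier counted from the minimum at the reactant end of the path; 0.5 kcal/mol or less counts as about the same.

B: For the loss of carbon dioxide from this ring, the calculation gives a barrier of 31.9 kcal/mol in the gas phase.

A: In acetonitrile the conductor-like model lowers the barrier by 2.9 kcal/mol and SMD lowers it by 3.1 kcal/mol.

B: In toluene the conductor-like model lowers the barrier by 1.5 kcal/mol and SMD lowers it by 1.6 kcal/mol.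

A: In the conductor-like model the barrier comes out 1.4 kcal/mol lower in acetonitrile than in toluene.

B: By charge is meant the IAO charge.

A: The labelled atoms are the ring atoms C6, N9, S1, C2 and O8 as drawn in the reactant: C6-O8 and S1-C2 break, C6-N9 rises to a triple bond and C2-O8 rises to a double bond.

B: Signs aside, the labelled atoms bear 0.19 e less charge at the transition state than at the reactant end of the path.

A: Take 100 steps computed alike whose labelled atoms bear over 0.10 e less charge, signs aside, at the transition state: acetonitrile in the conductor-like model lowers the barrier in 31 of them, leaves it about the same in 35 and raises it in 34; this step is among the 31 with the lower barrier; in SMD acetonitrile lowers this step's barrier.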